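I start with the step as drawn: `N(/c1c(C(C)C)cccc1)=C1\N([CH2:3]C(C)(CS1)C)C(=S)NCC.c1cc2c(cc1)C(=O)N([O:6])C2=O>>C(C)(c1c(/N=C2/N([CH:3]C(CS2)(C)C)C(NCC)=S)cccc1)C.O=C1N(C(=O)c2c1cccc2)[OH:6]`. In the substrate, C3 is a ring methylene, and H3 is one of its two hydrogens. One neighbour of C3 is the ring nitrogen. That nitrogen carries the thiocarbonyl group with its ethylamino arm. The other neighbour of C3 is a ring carbon bearing two methyl groups. The ring of the substrate has six atoms, sulfur among them. In the phthalimide oxyl, O6 sits on the imide nitrogen, and two carbonyl groups flank that nitrogen. O6 carries the unpaired electron as drawn.

The reaction is a hydrogen atom transfer to the phthalimide N-oxyl radical.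

I write down the changes. C3-H3 breaks. H3-O6 forms. In the product, C3 keeps one hydrogen and carries the unpaired electron, and O6 bears the former H3.

Now the saddle point. Is H3 nearer to C3 or to O6 there? How far has each bond been stretched? The calculation places H3-O6 at 1.32 Å and C3-H3 at 1.26 Å in the transition state. Beside those distances I set C3-H3 measuring 1.09 Å at the path's start and H3-O6 measuring 0.99 Å at the path's end.

Next I ask how high the barrier is and where the step finishes. For the energies, counting starts at the partners' complex, with gas-phase electronic energy. OrbMol v2 (a neural network potential) yielded both energies and geometries. The potential stands in for ωB97M-V with def2-TZVPD. A small network taught on like steps at the potential's target DFT level adjusted the electronic energies and left the geometries unchanged. The climb comes out as an activation barrier of 18.6 kcal/mol. On the product side I have a reaction energy of 8.1 kcal/mol from one end of the path to the other, where the products lie together as one complex. The barrier is counted from one conformer and arrangement of the partners, and a lower one is not ruled out. The electronic energies include no zero-point energy, while a hydrogen moves in this step. Not drawn is a hydrogen bond at all three points, from a hydrogen on nitrogen that stays on its atom to a carbonyl oxygen (three bonds from O6).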